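The forecaster could see the structures, the bonds that change and the question put to it, and it could see no number of the calculation. What lay in front of it was this step: `O=c1o[cH:8][cH:5][cH:7][cH:1]1.C/[CH:6]=[CH:3]/C(F)(F)F>>C[C@@H:6]1[C@@H:8]2OC(=O)[C@@H:1]([CH:7]=[CH:5]2)[C@H:3]1C(F)(F)F`. The step drawn here, read from left to right, is a Diels-Alder reaction of a 2-pyrone with an alkene. Partner A is `O=c1[cH:1][cH:7][cH:5][cH:8]o1`, which bears C1, C5, C7 and C8, and partner B is `C/[CH:6]=[CH:3]/C(F)(F)F`, which bears C3 and C6. Anyone can read a few things off this drawing. Two bonds form, C1-C3 and C8-C6. C8 stands next to the ring oxygen and C1 next to the carbonyl carbon, while C3 bears the trifluoromethyl group and C6 the methyl group. In the same step C3-C6, C1-C7 and C5-C8 drop to single bonds and C7-C5 rises to a double bond.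

The drawing gives no distance and no energy, so what could be judged from it alone? Two matters would have to be weighed: how the ends of each partner would differ, and what the pairing would cost. The forecaster thought that partner A would be a sluggish diene. It mistakenly judged that C8 would be the more nucleophilic end and that C1 would be the less nucleophilic; in this pyrone the ranking is the reverse. The forecaster reasoned that the trifluoromethyl group would place the larger acceptor coefficient on C6. From this and its mistaken ranking of the diene's ends, it concluded that C8 with C6 would be the best orbital pairing. C8-C6 should therefore be the shorter forming bond at the transition state. The forecaster argued that the group on C3 would also keep C1-C3 the longer one. And the cost? The forecaster reasoned that partner A would have to sacrifice delocalization and that neither partner would be strongly polarized. It expected both features to push the barrier up. The forecaster pictured a ring still distant from its product geometry at the saddle point. It therefore expected a central transition state, roughly midway along the path.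

Each of these claims needs its own test, and any energy needs its terms fixed beforehand: unless something else is named, barriers are counted from the separated molecules and given in electronic energy, in the gas phase, at ωB97M-V/def2-TZVP//B3LYP-D3(BJ)/def2-SVP. What is the balance between the two sides of the step? The calculation places it at a -31.1 kcal/mol reaction energy in electronic energy between the separate, relaxed molecules of the two sides at ωB97M-V/def2-TZVP//B3LYP-D3(BJ)/def2-SVP in the gas phase. And how high is the climb on the way there? The path passes over a barrier of 21.7 kcal/mol in electronic energy above the separated molecules at ωB97M-V/def2-TZVP//B3LYP-D3(BJ)/def2-SVP in the gas phase. The blind forecast of 27.0 kcal/mol for the barrier in electronic energy above the separated molecules at ωB97M-V/def2-TZVP//B3LYP-D3(BJ)/def2-SVP in the gas phase lies 5.3 kcal/mol over the calculated value.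

Is the structure at the top a true saddle point? It has a single imaginary frequency of 482i cm-1. How close have the reacting carbons come there? The optimised structure has C1-C3 at 2.26 Å at the transition state. The forecast of 2.35 Å for C1-C3 is 0.09 Å longer than the calculated value and counts as a hit. The second forming bond comes out as C8-C6 at 2.17 Å. The forecast of 2.15 Å for C8-C6 is 0.02 Å shorter than the calculated value and counts as a hit. What distances do these bonds reach in the end? The path closes with C1-C3 at 1.56 Å at the product end of the path and C8-C6 at 1.55 Å.

Distances alone leave one question open: how much of the bonding has changed at the top? For that question, charges are IAO charges and bond orders are Wiberg bond orders in the IAO basis, at B3LYP-D3(BJ)/def2-SVP. The saddle point carries a C1-C3 bond order of 0.35 at the transition state and a C8-C6 bond order of 0.39. In the ring of partner A stand a C1-C7 bond order of 1.37, a C5-C8 bond order of 1.35 and a C7-C5 bond order of 1.48. Partner B shows a C3-C6 bond order of 1.44. What share of the change is that for each new bond? C1-C3 has made 37% of its change in bond order, and C8-C6 has made 41% of its change in bond order. Where does that place the saddle point on the path? The two forming bonds have made 39% of their change in bond order on average. The path has a single stage. The blind forecast that the transition state would be central does not hold: the saddle point is early.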